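`O=C(c1cn[c:9]([N:8]=[N+:5]=[N-:1])[n:6]c1)C(F)(F)F>>O=C(c1cn[c:9]2[n:8][n:5][n:1][n:6]2c1)C(F)(F)F`

`c1ccc(-c2cn[c:9]([N:8]=[N+:5]=[N-:1])[n:6]c2)cc1>>c1ccc(-c2cn[c:9]3[n:8][n:5][n:1][n:6]3c2)cc1`

One class holds both reactions shown: taken from left to right as drawn, either one is an azide-tetrazole ring closure.

The trifluoroacetyl member and the phenyl member share one reacting unit: a six-membered ring with two ring nitrogens, carrying an azido chain on the carbon between them. On the left-hand side of each reaction stands a single open-chain azide. Its C9 bears the chain N8, N5, N1, with a formal positive charge on N5 and a formal negative charge on N1, and N6 is a ring nitrogen next to C9. On the right-hand side stands a single fused bicycle with no formal charges. The change between the two sides is the same in both members. N6-N1 forms, a new bond between the ring nitrogen and the end of the chain. The atoms C9, N8, N5, N1 and N6 now make up a five-membered tetrazole ring, which shares C9 and N6 with the six-membered ring. C9-N8 rises to a double bond, and N8-N5 drops to a single bond. No bond is gone: every pair of atoms joined on the left-hand side is still joined on the right-hand side. The one group that is changed is the substituent on the six-membered ring, trifluoroacetyl in the trifluoroacetyl member and phenyl in the phenyl member. On both sides it stands on the ring carbon across from C9, on no atom whose bonds change and next to none. One ring carbon lies between the carbon that bears it and N6.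

Right-hand side less left-hand side, taken between the reactant and the product, each at its lowest located minimum: that is either member's reaction energy; structures are not part of the comparison: reactants and products are the gas-phase ones in both media; lower means further towards the negative; at 1.0 kcal/mol or less apart, two reaction energies are too close to call; the level B3LYP-D3(BJ)/def2-SVP and electronic energy are common to the four reaction energies.

The trifluoroacetyl member's reaction energy in the gas phase amounts to 8.4 kcal/mol, the phenyl member's to 6.1 kcal/mol: the phenyl member is lower in reaction energy by 2.3 kcal/mol.

The trifluoroacetyl member has a reaction energy of 3.0 kcal/mol in a conductor-like polarizable continuum model of acetonitrile, the phenyl member one of 0.0 kcal/mol; the two differ by 3.0 kcal/mol, with the phenyl member the lower.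

On paper, the phenyl member's reaction forwards and the trifluoroacetyl member's backwards add up to an exchange, whose energy is the phenyl member's reaction energy less the trifluoroacetyl member's.

Between the gas phase and the conductor-like model of acetonitrile the shifts in reaction energy are -5.4 kcal/mol for the trifluoroacetyl member, -6.1 kcal/mol for the phenyl member; the difference between the two changes by 0.7 kcal/mol, from -2.3 kcal/mol to -3.0 kcal/mol.

For 217 pairs from 176 reactions of the class, the median shift of a reaction energy is 5.8 kcal/mol in size, the median change of a difference 0.4 kcal/mol; eight in ten differences change by 0.7 kcal/mol or less; a lower member is named in the gas phase in 57 pairs; in the conductor-like model of acetonitrile that member stays lower in 43, gives way in none, and the call is too close in 14; this pair was itself counted.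

For one more pair from the class, the difference in the conductor-like model of acetonitrile can be put equal to the one in the gas phase, a rule that is off by 0.7 kcal/mol or less eight times out of ten; the lower member stays the lower in 43 of 57 pairs that can be ranked; for a single reaction energy the median shift is 5.8 kcal/mol, two times the difference's 0.4 kcal/mol or more; what is measured is the change of medium, not the error of the continuum model.

For this pair the rule is off by 0.7 kcal/mol, a miss within the 0.7 kcal/mol that covers eight pairs in ten; in the gas phase as in the conductor-like model of acetonitrile, the lower reaction energy belongs to the phenyl member.

How often such an estimate holds was counted on some computed cases of the class; for further cases it may hold less often.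

The gas-phase reaction energies are better taken from ωB97M-V/def2-TZVP, which on the same geometries gives +3.3 kcal/mol for the trifluoroacetyl member and +0.7 kcal/mol for the phenyl member. In acetonitrile that makes -2.1 kcal/mol for the trifluoroacetyl member, so the sign there depends on the level.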